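I start with what is drawn. The reactant is `C=CCOc1cccc(CC)c1`, with labels `CCc1c[c:1]([O:8][CH2:2][CH:7]=[CH2:9])[cH:4][cH:3][cH:5]1`. A benzene ring carries an ethyl group and an allyl ether. O8 sits on ring carbon C1. O8 is also bonded to the methylene C2. C2 is joined to C7, and C7 is double-bonded to the terminal methylene C9. Next to C1 in the ring is C4, which bears a hydrogen. Beyond C4 come C3 and C5, and C5 is the neighbour of the carbon that holds the ethyl group.

Now the product, `CCC1=C[C:1](=[O:8])[C@@H:4]([CH2:9][CH:7]=[CH2:2])[CH:3]=[CH:5]1`. I go through the bonds one by one. C4-C9 forms. O8-C2 breaks. C1-O8 rises to a double bond, which gives a ketone. C2-C7 rises to a double bond. C7-C9 drops to a single bond. The allyl chain is now attached through its other end, and C4 has become a stereocentre with four different neighbours.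

I count the atoms in the loop: C1, O8, C2, C7, C9, C4. At the saddle point these six reacting atoms form a ring, and its shape is boat. C3 and C5 lie outside that ring, and a bond that changes lies out there too.

Now I need energies, and a convention for them. Here the level is B3LYP-D3(BJ)/def2-SVP in the gas phase and the energies are given in electronic energy, unless something else is named; a barrier is counted from the reactant at its lowest located minimum. All structures stay as this level optimised them.

What does each other level do to the barrier? How high does the barrier stand at each one? I take the shifts in turn.

For the same functional name with another basis set, in electronic energy in the gas phase, the change from B3LYP-D3(BJ)/def2-SVP to B3LYP/6-31G(d)//B3LYP-D3(BJ)/def2-SVP raises the barrier, counted from the reactant at its lowest located minimum, by 2.1 kcal/mol (this shift includes the effect of dropping the dispersion correction).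

Next level: in electronic energy in the gas phase, the change from B3LYP-D3(BJ)/def2-SVP to PBE0-D3(BJ)/def2-TZVP//B3LYP-D3(BJ)/def2-SVP raises the barrier, counted from the reactant at its lowest located minimum, by 1.9 kcal/mol.

And the remaining one: in electronic energy in the gas phase, the change from B3LYP-D3(BJ)/def2-SVP to ωB97M-V/def2-TZVP//B3LYP-D3(BJ)/def2-SVP raises the barrier, counted from the reactant at its lowest located minimum, by 6.9 kcal/mol.

Now the barriers themselves, in that order of levels. The starting value is a barrier of 37.3 kcal/mol in electronic energy above the reactant at its lowest located minimum at B3LYP-D3(BJ)/def2-SVP in the gas phase. The second level yields a barrier of 39.4 kcal/mol in electronic energy above the reactant at its lowest located minimum at B3LYP/6-31G(d)//B3LYP-D3(BJ)/def2-SVP in the gas phase. The third comes out with a barrier of 39.2 kcal/mol in electronic energy above the reactant at its lowest located minimum at PBE0-D3(BJ)/def2-TZVP//B3LYP-D3(BJ)/def2-SVP in the gas phase. The fourth has a barrier of 44.2 kcal/mol in electronic energy above the reactant at its lowest located minimum at ωB97M-V/def2-TZVP//B3LYP-D3(BJ)/def2-SVP in the gas phase.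

What about the energy of the product side against the reactant side? The geometry's own level gives an 8.4 kcal/mol reaction energy in electronic energy between the separate, relaxed molecules of the two sides at B3LYP-D3(BJ)/def2-SVP in the gas phase. Then I find an 8.9 kcal/mol reaction energy in electronic energy between the separate, relaxed molecules of the two sides at B3LYP/6-31G(d)//B3LYP-D3(BJ)/def2-SVP in the gas phase. After that comes a 7.2 kcal/mol reaction energy in electronic energy between the separate, relaxed molecules of the two sides at PBE0-D3(BJ)/def2-TZVP//B3LYP-D3(BJ)/def2-SVP in the gas phase. I close with a 6.8 kcal/mol reaction energy in electronic energy between the separate, relaxed molecules of the two sides at ωB97M-V/def2-TZVP//B3LYP-D3(BJ)/def2-SVP in the gas phase.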